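The groups on the reacting atoms are what I read off this drawing: `CO[C:9](C)=[C:2]=O.CCOC[CH:1]=[O:4]>>CCOC[C@H:1]1[C@:9](C)(OC)[C:2](=O)[O:4]1`. The step drawn here, read from left to right, is a [2+2] cycloaddition of a ketene with a carbonyl compound to a beta-lactone.

Start with the ketene partner, `CO[C:9](C)=[C:2]=O`. Its chain of reacting atoms is short: C9 is double-bonded to C2, and C2 is double-bonded to its own oxygen. C9 carries two groups, a methoxy group and a methyl group, and has no hydrogen on it. C2 carries no substituent at all, only C9 and that oxygen.

The other partner is an aldehyde, `CCOC[CH:1]=[O:4]`. Its carbon C1 is double-bonded to O4 and carries one hydrogen and a methylene group. That methylene holds an ethoxy group, so the ether oxygen stands one carbon away from C1. O4 has no neighbour other than C1.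

Now turn to the product, `CCOC[C@@H:1]1[O:4][C:2](=O)[C@@:9]1(C)OC`, which holds a four-membered ring. Going round that ring, one meets C1, C9, C2 and O4. The new carbon-carbon bond is C9-C1, and the new carbon-oxygen bond is C2-O4. C9-C2 drops to a single bond, and C1-O4 drops to a single bond. The oxygen on C2 stays on as the carbonyl oxygen of the lactone, outside the ring.

Counting neighbours makes the change plain. C9 goes from three neighbours to four: its methoxy oxygen, its methyl carbon, C2 and C1. C1 also goes from three neighbours to four: its hydrogen, its methylene carbon, O4 and C9. C2 goes from two neighbours to three, and O4 from one to two. In the product, C9 and C1 each carry four different groups, and both are drawn with a defined configuration. The methoxy, methyl and ethoxymethyl groups come through the step with their own bonds unchanged, now standing on adjacent ring carbons.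

Counted from the complex of the two partners, the energies are electronic, at B3LYP-D3(BJ)/def2-SVP in the gas phase; how far a bond has come is measured by the share made of its change in Wiberg bond order from end to end of the path. The barrier comes to 16.0 kcal/mol, the reaction energy to -36.2 kcal/mol. The saddle point in numbers: C9-C1 2.51 Å (bond order 0.19) and C2-O4 1.86 Å (bond order 0.38). On the mean the two forming bonds have come 28% of their way at the saddle point; the 342 steps of its class computed alike show a median of 34%, eight of ten between 29% and 41%: this step lies at the lower edge of that span. Of these steps the half with a reaction energy of -30.7 kcal/mol or under has its saddle points at a median of 32%, the other half at 36%: in this class the two halves do not part clearly; this step is of the more downhill half. Three classes computed alike, in the order of their median reaction energies, each with that median and with the median of how far the bonds have come at its saddle points: 410 steps of the kind a 1,3-dipolar cycloaddition of a nitrile sulfide to an alkene: -33.6 kcal/mol, 27%; this step's own class, 342 steps: -30.7 kcal/mol, 34%; 73 steps of the kind a 1,5-shift of an acyl group between the two oxygens of an enol ester of a 1,3-dicarbonyl compound: +0.3 kcal/mol, 50%. At the more reliable ωB97M-V/def2-TZVP the median reaction energy for the 1,3-dipolar cycloaddition of a nitrile sulfide to an alkene would be about -44 kcal/mol in place of -33.6 kcal/mol.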